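In `C=[CH:9]C.[H]/N=[CH:2]\[NH:1]N>>C=[C:9](C)[NH:1]N.N=[CH2:2]`, H9-C2 forms, C9-N1 forms, C9-H9 breaks and N1-C2 breaks. In this step, as in every member of its class, a carbon-hydrogen bond forms, a carbon-nitrogen bond forms, a carbon-hydrogen bond breaks and a carbon-nitrogen bond breaks; the members are steps that start from two molecules, all from a public data set and recomputed here. The class takes in which changing bonds share an atom and leaves out all else in a structure; in size the members go up to 9 non-hydrogen atoms. One reactant, `C=[CH:9]C`, is propene: C9 is the inner carbon of its double bond, and it bears a methylene end through that double bond, a methyl group and the hydrogen H9. The other reactant, `[H]/N=[CH:2]\[NH:1]N`, is an open chain of one carbon and three nitrogens. Its carbon, C2, stands between two nitrogens: it bears a double bond to an imine nitrogen that carries a hydrogen, a single bond to N1, and one hydrogen of its own. N1 bears a hydrogen and an amino group, joined through a nitrogen-nitrogen bond. All four species are neutral as drawn, with no formal charge on any atom. The four changing bonds run among C9, H9, C2 and N1, and at the saddle point these reacting atoms form a ring of four atoms, in the sequence C9, H9, C2, N1. In `C=[C:9](C)[NH:1]N`, the new C9-N1 bond places N1 on the alkene carbon C9, where H9 stood. In `[CH2:2]=N`, the new H9-C2 bond gives C2 two hydrogens on its imine carbon, with H9 where N1 stood. Measured from the separated molecules, the two barriers share one level, B3LYP-D3(BJ)/def2-SVP, which also gave geometries and harmonic frequencies; each gas counts as ideal, 1 atm, 298.15 K; in this class two molecules meet at the saddle point. A Gibbs free energy of activation adds to the electronic barrier the changes in zero-point energy, thermal enthalpy and, times minus the temperature, entropy. This step's barrier is 83.8 kcal/mol in electronic energy and 94.8 kcal/mol in free energy: a correction of +11.0 kcal/mol. The entropy term alone comes to +13.8 kcal/mol: at the saddle point two molecules move as one unit, and free motion has turned into vibration. +11.3 kcal/mol is the median correction over 60 of the class's steps, and +8.1 kcal/mol to +12.3 kcal/mol holds four in five of them; the step told here lies inside that range. A margin of 3.2 kcal/mol around the electronic barrier plus 11.3 kcal/mol took in at least four in five of these steps: keep it for a further step. For this step the sum is 95.1 kcal/mol, the computed barrier 94.8 kcal/mol: a gap of 0.3 kcal/mol, inside the margin.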